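Exam question: for the step `F/[CH:7]=[CH:3]/[CH:6]=[CH2:5].O=C[C:8](Cl)=[CH2:4]>>O=C[C@@:8]1(Cl)[CH2:5][CH:6]=[CH:3][C@@H:7](F)[CH2:4]1`, how far does the barrier differ from level to level when one set of optimised structures is used throughout?

The bonds change in a ring of six atoms at the saddle point: C5, C6, C3 and C7 from `[CH2:5]=[CH:6]/[CH:3]=[CH:7]/F`, with C4 and C8 from `[CH2:4]=[C:8](Cl)C=O`. The step drawn here, read from left to right, is a Diels-Alder reaction. Two bonds form, C5-C8 and C7-C4. In the drawn product, C6-C3 rises to a double bond, while C5-C6, C3-C7 and C8-C4 each drop to a single bond. C7 carries the fluorine. C8 carries the chlorine and the formyl group. The drawn product is a six-membered ring, and C7 and C8 are its two stereocentres. The saddle point is endo, with the formyl group as reference group, and s-cis.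

The saddle point and the minima on both sides were optimised at B3LYP-D3(BJ)/def2-SVP, and every other level named below is a single point on those structures. What does each change of level do to the barrier? How high is the barrier at each level? How much energy lies between the two sides of the reaction at each level?

The setting, unless another is named: electronic energy, B3LYP-D3(BJ)/def2-SVP, the gas phase, with a barrier measured from the separated molecules. Each change now starts from the geometry's own level. The opening change touches the basis set alone: in electronic energy in the gas phase, the change from B3LYP-D3(BJ)/def2-SVP to B3LYP-D3(BJ)/6-31G(d)//B3LYP-D3(BJ)/def2-SVP moves the barrier, counted from the separated molecules, by 0.2 kcal/mol: the two values count as about the same. Next comes a level with another functional on that new basis set: in electronic energy in the gas phase, the change from B3LYP-D3(BJ)/def2-SVP to M06-2X/6-31G(d)//B3LYP-D3(BJ)/def2-SVP raises the barrier, counted from the separated molecules, by 3.0 kcal/mol. The third change replaces functional and basis set both: in electronic energy in the gas phase, the change from B3LYP-D3(BJ)/def2-SVP to ωB97X-D/6-311+G(d,p)//B3LYP-D3(BJ)/def2-SVP raises the barrier, counted from the separated molecules, by 6.3 kcal/mol.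

Now the barriers themselves, in the same order of levels. The geometry's own level gives a barrier of 8.8 kcal/mol at B3LYP-D3(BJ)/def2-SVP in the gas phase, in electronic energy, above the separated molecules. With the basis set exchanged, the calculation arrives at a barrier of 8.6 kcal/mol at B3LYP-D3(BJ)/6-31G(d)//B3LYP-D3(BJ)/def2-SVP in the gas phase, in electronic energy, above the separated molecules. The second single point yields a barrier of 11.8 kcal/mol at M06-2X/6-31G(d)//B3LYP-D3(BJ)/def2-SVP in the gas phase, in electronic energy, above the separated molecules. The third yields a barrier of 15.1 kcal/mol at ωB97X-D/6-311+G(d,p)//B3LYP-D3(BJ)/def2-SVP in the gas phase, in electronic energy, above the separated molecules. The remaining level has a barrier of 9.8 kcal/mol at PBE0-D3(BJ)/def2-TZVP//B3LYP-D3(BJ)/def2-SVP in the gas phase, in electronic energy, above the separated molecules.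

The last question concerns the two ends of the path, the separate reactants and the product, with the levels in the same order once again. The geometry's own level gives a reaction energy of -47.0 kcal/mol at B3LYP-D3(BJ)/def2-SVP in the gas phase, in electronic energy, between the separate, relaxed molecules of the two sides. The exchanged basis set brings a reaction energy of -46.7 kcal/mol at B3LYP-D3(BJ)/6-31G(d)//B3LYP-D3(BJ)/def2-SVP in the gas phase, in electronic energy, between the separate, relaxed molecules of the two sides. The second single point comes to a reaction energy of -52.3 kcal/mol at M06-2X/6-31G(d)//B3LYP-D3(BJ)/def2-SVP in the gas phase, in electronic energy, between the separate, relaxed molecules of the two sides. The third comes to a reaction energy of -49.7 kcal/mol at ωB97X-D/6-311+G(d,p)//B3LYP-D3(BJ)/def2-SVP in the gas phase, in electronic energy, between the separate, relaxed molecules of the two sides. The remaining level closes the answer with a reaction energy of -50.3 kcal/mol at PBE0-D3(BJ)/def2-TZVP//B3LYP-D3(BJ)/def2-SVP in the gas phase, in electronic energy, between the separate, relaxed molecules of the two sides.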